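`Fc1cc(F)cc([C:5]2=[CH:9][C@@H:1]3O[C@H:6]2[CH:7]=[CH:3]3)c1>>Fc1cc(F)cc([C:5]#[CH:9])c1.o1[cH:1][cH:3][cH:7][cH:6]1`

`CC(C)(C)[C:5]1=[CH:9][C@H:1]2O[C@@H:6]1[CH:7]=[CH:3]2>>CC(C)(C)[C:5]#[CH:9].o1[cH:1][cH:3][cH:7][cH:6]1`

The two reactions drawn here belong to one class: read from left to right, each is a retro-Diels-Alder loss of an alkyne from a 7-oxanorbornadiene to a furan.

Same core in both: an oxygen-bridged bicycle with two carbon-carbon double bonds, and every bond that changes belongs to that core. The skeleton is a six-membered carbon ring with one oxygen bridging two opposite ring atoms. Those two bridgeheads are C1 and C6, and the oxygen is bonded to both. Two carbon bridges link them. One is C9 and C5, joined by a double bond, with C9 on C1 and C5 on C6. The other is C3 and C7, also joined by a double bond, with C3 on C1 and C7 on C6.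

Two bonds break, C1-C9 and C6-C5, and no bond forms between atoms that were apart. C5-C9, double in the reactant, is a triple bond in the product. C3-C7 drops to a single bond, while C1-C3 and C7-C6 each rise to a double bond. The oxygen keeps its bonds to C1 and C6.

One group is changed, the one on C5. In the 3,5-difluorophenyl member, C5 carries a phenyl ring with two fluorine atoms. In the tert-butyl member, it carries a carbon with three methyl groups. So the group sits right on a reacting atom: C5 is one end of the breaking bond C6-C5.

Each member gives furan, built from the oxygen with C1, C3, C7 and C6. The other product is the alkyne of C5 and C9, with the changed group still on C5 and a hydrogen on C9.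

Either member's barrier starts from the reactant at its lowest located minimum; both kinds of energy rest on the geometries computed at B3LYP-D3(BJ)/def2-SVP, and the harmonic frequencies are computed there too; at 1.0 kcal/mol or less a gap counts as too close to call; every barrier below is computed at B3LYP-D3(BJ)/def2-SVP in the gas phase; 298.15 K and 1 atm, ideal gas, are the conditions of the free energies.

In electronic energy the barrier is 35.0 kcal/mol for the 3,5-difluorophenyl member and 36.0 kcal/mol for the tert-butyl member; at 1.0 kcal/mol apart the two are too close to call.

In free energy the calculation gives 30.9 kcal/mol for the 3,5-difluorophenyl member and 32.6 kcal/mol for the tert-butyl member; the gap is 1.7 kcal/mol, and the lower barrier is the 3,5-difluorophenyl member's.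

The 3,5-difluorophenyl member's barrier moves by -4.1 kcal/mol from electronic energy to free energy, the tert-butyl member's by -3.4 kcal/mol: the gap (the tert-butyl member's barrier less the 3,5-difluorophenyl member's) goes from +1.0 kcal/mol to +1.7 kcal/mol and so moves by 0.7 kcal/mol.

For the 202 pairs counted in this class, which 157 reactions make up, a barrier's move has a median size of 3.7 kcal/mol, a gap's move one of 0.2 kcal/mol, and eight of ten gaps move by no more than 0.5 kcal/mol; among the 95 pairs with a called gap in electronic energy the order is the same in free energy for 82, the other way round for none and too close to call for 13; this pair is one of those counted.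

Turning to a further pair of the class, carry the gap over from electronic energy to free energy unchanged and allow 0.5 kcal/mol, which covers eight cases of ten; the barriers themselves move at least twice as far: 3.7 kcal/mol in the median against 0.2 kcal/mol; these numbers are on the change of the kind of energy alone, not on how true the harmonic treatment is.

This pair's gap moves by 0.7 kcal/mol, beyond the allowance of 0.5 kcal/mol; too close to call in electronic energy, the pair's order is called in free energy: the 3,5-difluorophenyl member has the lower barrier.

How often such an estimate holds was counted on some computed cases of the class; for further cases it may hold less often.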